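At the reactant end of the path, before any bond has started to change, the two partners are still separate molecules: `[CH:9]#[N+:4][S-:6].C[C:1](C)=[CH:7]c1c(F)c(F)c(F)c(F)c1F>>C[C:1]1(C)[CH:9]=[N:4][S:6][C@@H:7]1c1c(F)c(F)c(F)c(F)c1F`. As drawn, from left to right, this step is a 1,3-dipolar cycloaddition of a nitrile sulfide to an alkene.

Start with `[CH:9]#[N+:4][S-:6]`. It is a chain of three heavy atoms. C9 carries one hydrogen and is drawn with a triple bond to N4, and N4 is joined to S6. The drawing puts a formal plus charge on N4 and a formal minus charge on S6. Hydrogen is the only substituent on this molecule, and it stands at the carbon end of the chain.

The other partner is the alkene `C[C:1](C)=[CH:7]c1c(F)c(F)c(F)c(F)c1F`, with three substituents on its double bond. C1 carries two methyl groups. C7 carries one hydrogen and a benzene ring. That ring has a fluorine on each of its five remaining carbons, so the ring carbon joined to C7 stands between two carbons that bear fluorine.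

Now read across the arrow. Two new bonds form, and they join the two ends of the chain to the two ends of the alkene. C9 bonds to C1, and this new bond C9-C1 goes to the carbon with the two methyl groups. S6 bonds to C7, and this new bond S6-C7 goes to the carbon with the fluorinated ring. Two existing bonds change as well. C1-C7 drops to a single bond. C9-N4 is drawn as a triple bond in the reactant and as a double bond in the product.

Every atom of both partners ends up in the one product, `C[C:1]1(C)[CH:9]=[N:4][S:6][C@@H:7]1c1c(F)c(F)c(F)c(F)c1F`. It contains a five-membered ring of three carbons, one nitrogen and one sulfur. Going round that ring from C1, the atoms run C9, N4, S6, C7 and back to C1. C1 now has four carbon neighbours: its two methyl groups, C7 and C9. C7 bears its hydrogen and the fluorinated ring, has S6 and C1 as ring neighbours, and is drawn as a stereocentre. C9 still carries its hydrogen. N4 and S6 carry formal charges in the reactant and none in the product.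

At B3LYP-D3(BJ)/def2-SVP in the gas phase: electronic energies, counted from the complex of the two partners; a bond's progress is the share made of its change in Wiberg bond order between the path's two ends. 13.1 kcal/mol is the barrier, -34.4 kcal/mol the reaction energy. At the saddle point C9-C1 measures 2.19 Å (bond order 0.29) and S6-C7 measures 2.89 Å (bond order 0.21). 26%: so far, on the mean, the two forming bonds have come at the saddle point; over 410 steps of the class, computed alike, the median is 27%, and the middle eight tenths run from 22% to 32%: this step lies inside that span. Of these steps the half with a reaction energy of -33.6 kcal/mol or under has its saddle points at a median of 26%, the other half at 29%: in this class the bonds have come less far at the saddle points of the more downhill steps; this step is of the more downhill half. Over 87 classes computed alike the classes' saddle points lie at a median of 27% in the most downhill third of the classes, by their median reaction energies (-107.9 kcal/mol to -31.5 kcal/mol), of 39% in the middle third and of 51% in the third at the uphill end (-9.5 kcal/mol to +39.7 kcal/mol); this step's class, at -33.6 kcal/mol, stands in the first third; for related steps textbooks know this direction, the more downhill the earlier the saddle point, as the Hammond postulate. With the geometries unchanged, a better level, ωB97M-V/def2-TZVP, gives this step a barrier of 17.4 kcal/mol and a reaction energy of -43.3 kcal/mol. At ωB97M-V/def2-TZVP the median reaction energy for this step's class would be about -44 kcal/mol in place of -33.6 kcal/mol.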